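Which bonds change in the step `C[N:3]=[CH2:2].[H]/N=[CH:9]\[NH2:8]>>[H]/N=[CH:9]\[N:3](C)[CH2:2][NH2:8]`, and what barrier does the calculation give it within its class? The bonds that have to be made and broken are these: C2-N8 forms, N3-C9 forms, N8-C9 breaks, and C2-N3 drops to a single bond. Its class: steps of two public data sets, computed anew, in which bonds between the same elements form, break and change their order in the same pattern.

One reactant, `[CH2:2]=[N:3]C`, is an imine: its double bond joins C2 to N3. C2 is a methylene end that bears two hydrogens. N3 bears a methyl group and no hydrogen, and that methyl group is the one carbon substituent at any of the reacting atoms. The other reactant, `[H]/N=[CH:9]\[NH2:8]`, is formamidine. Its carbon, C9, bears one hydrogen, a double bond to an imino nitrogen that carries a hydrogen of its own, and a single bond to N8. N8 is an amino nitrogen with two hydrogens. Both molecules are neutral as drawn, and neither holds a formal charge on any atom.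

Read across the arrow, N8 exchanges its partner C9 for C2, and C9 exchanges N8 for N3. The imino nitrogen carries no label: its double bond to C9 stands on both sides of the arrow. The hydrogens stay where they are drawn: two on C2, one on C9, two on N8, one on the imino nitrogen. The reacting atoms C2, N3, C9 and N8 form a ring of four atoms at the saddle point, in which C2 is joined to N3 and N8, and C9 to N3 and N8. New in the product `[H]/N=[CH:9]\[N:3](C)[CH2:2][NH2:8]` are the bonds C2-N8 and N3-C9: N3 now bears the methyl group, C2 and C9 through three single bonds, C2 bears N8 beside its two hydrogens, and C9 bears N3 in the place of N8.

Counted from the separated molecules: electronic energies, gas phase, geometries from B3LYP-D3(BJ)/def2-SVP throughout. This step's barrier reads 51.6 kcal/mol at M06-2X/def2-TZVP and 52.0 kcal/mol at ωB97M-V/def2-TZVP, a move by +0.4 kcal/mol. For that change the class's median is -0.8 kcal/mol over 106 steps computed alike; eight of ten lie between -1.7 kcal/mol and 0.0 kcal/mol; this step lies over the upper end of that span. What to allow for on a next step of this class computed alike: 0.9 kcal/mol around the barrier at M06-2X/def2-TZVP with the class's median added, as in eight of ten or more of these steps. For this step the sum is 50.8 kcal/mol and the barrier at ωB97M-V/def2-TZVP 52.0 kcal/mol: 1.2 kcal/mol apart, outside the allowance; without the median added the miss is 0.4 kcal/mol; this step is one of the 106 steps counted.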